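`C[C:8]1=[C:1](c2ccoc2)[CH2:2][C:9](=[O:6])[CH2:7]1>>C[C:8]([C:1](c1ccoc1)=[CH2:2])=[CH2:7].[C-:9]#[O+:6]`

`C[C:8]1=[C:1](C2CCCC2)[CH2:2][C:9](=[O:6])[CH2:7]1>>C[C:8]([C:1](C1CCCC1)=[CH2:2])=[CH2:7].[C-:9]#[O+:6]`

One class holds both reactions shown: taken from left to right as drawn, either one is a cheletropic loss of carbon monoxide from a cyclic ketone to a diene.

In both reactions the left-hand side is one five-membered ring built from C1, C2, C9, C7 and C8, with a methyl group on C8, a double bond between C8 and C1, and C9 as the carbonyl carbon bearing O6. The right-hand side of both holds two molecules: an open-chain diene running from C2 through C1 and C8 to C7, and carbon monoxide, made up of C9 and O6.

The bond changes are the same for the two members. Two bonds break, C2-C9 and C7-C9. C2-C1 and C8-C7 each rise to a double bond. C1-C8 drops to a single bond. C9-O6 is a double bond on the left and a triple bond on the right, with a formal negative charge on C9 and a formal positive charge on O6.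

The one group that is changed stands on C1: a 3-furyl group in the 3-furyl member, a cyclopentyl group in the cyclopentyl member. C1 is itself an atom whose bonds change. On the left-hand side it is a ring atom, with C2 between it and C9; on the right-hand side it is an inner carbon of the diene, bonded to C2 and C8.

The reaction energies compared are electronic ones, from the single level B3LYP-D3(BJ)/def2-SVP; right-hand side less left-hand side, taken between the separate, relaxed molecules of the two sides: that is either member's reaction energy; the four numbers rest on the structures optimised in the gas phase; two reaction energies within 1.0 kcal/mol of each other are too close to call; otherwise the more negative one is named as the lower.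

The 3-furyl member has a reaction energy of 34.4 kcal/mol in the gas phase, the cyclopentyl member one of 32.9 kcal/mol; the cyclopentyl member's reaction energy is the lower of the two, by 1.5 kcal/mol.

The 3-furyl member's reaction energy in a conductor-like polarizable continuum model of acetonitrile amounts to 37.1 kcal/mol, the cyclopentyl member's to 35.3 kcal/mol; the difference comes to 1.8 kcal/mol, and the lower value belongs to the cyclopentyl member.

The difference, the cyclopentyl member's reaction energy less the 3-furyl member's, is what a formal exchange would cost or give: the cyclopentyl member's reaction forwards together with the 3-furyl member's backwards.

The 3-furyl member's reaction energy shifts by +2.7 kcal/mol between the gas phase and the conductor-like model of acetonitrile; the cyclopentyl member's shifts by +2.4 kcal/mol; with its sign, the difference is -1.5 kcal/mol before and -1.8 kcal/mol after the change, 0.3 kcal/mol apart.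

The count for this class covers 320 pairs built from 264 reactions: one reaction energy shifts by 2.3 kcal/mol and a pair's difference by 0.4 kcal/mol (median sizes); in eight pairs out of ten the difference changes by 0.9 kcal/mol at most; 192 pairs can be ranked in the gas phase, and in the conductor-like model of acetonitrile the ranking is unchanged in 175, reversed in none and lost, as too close, in 17; this pair is part of that count.

For a pair of the class that was not counted, the difference in the conductor-like model of acetonitrile can be put equal to the one in the gas phase, a rule that is off by 0.9 kcal/mol or less eight times out of ten; in 175 of the 192 ranked pairs the lower member stays the same; one reaction energy alone shifts by 2.3 kcal/mol in the median, at least double the 0.4 kcal/mol of a difference; the 0.9 kcal/mol reflects how the differences scatter, not how accurate the continuum model is.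

This pair: a change of 0.3 kcal/mol in the difference, within the 0.9 kcal/mol that covers eight pairs in ten; and the cyclopentyl member keeps the lower reaction energy from the gas phase to the conductor-like model of acetonitrile.

How often such an estimate holds was counted on some computed cases of the class; for further cases it may hold less often.

With the geometries unchanged, a better level, ωB97M-V/def2-TZVP, gives gas-phase reaction energies of +27.8 kcal/mol for the 3-furyl member and +27.4 kcal/mol for the cyclopentyl member. By those values the two reaction energies are too close to rank. In acetonitrile, by the same solvent shifts as above, they become +30.5 kcal/mol for the 3-furyl member and +29.8 kcal/mol for the cyclopentyl member, so there the two reaction energies are too close to rank.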